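`CO[C-:6]([CH:9]=[CH2:8])[N+:1]#[C:5]C>>CO[C:6]1=[CH:9][CH2:8][C:5](C)=[N:1]1`

`COC(=O)c1ccc([C-:6]([CH:9]=[CH2:8])[N+:1]#[C:5]C)cc1>>COC(=O)c1ccc([C:6]2=[CH:9][CH2:8][C:5](C)=[N:1]2)cc1`

Taken from left to right as drawn, each of the two reactions is a 1,5-electrocyclisation of a C-vinyl nitrile ylide.

The two structures differ in one group, the group on C6: a methoxy group in the methoxy member, a 4-(methoxycarbonyl)phenyl group in the 4-(methoxycarbonyl)phenyl member. On the left-hand side of each reaction stands an open-chain ylide, with a formal negative charge on C6 and a formal positive charge on N1. N1 is joined to C5 by a triple bond, and C6 carries a vinyl group made up of C9 and the methylene end C8. On the right-hand side of each reaction stands a neutral molecule with a five-membered ring that contains one nitrogen atom.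

In both members, C5-C8 is the new bond, and it closes the ring. C6-C9 rises to a double bond, and C9-C8 drops to a single bond. The triple bond between N1 and C5 is a double bond on the right-hand side, and the formal charges are gone.

The changed group sits on C6, itself an atom whose bonds change, on both sides of each reaction. In the methoxy member, the oxygen atom of the group is bonded directly to C6. In the 4-(methoxycarbonyl)phenyl member, a carbon atom of the benzene ring is bonded directly to C6, and the ester group lies further off, at the ring position opposite that carbon atom.

Reaction energies are ranked with their signs, the more negative being the lower, and not ranked at 1.0 kcal/mol or less apart; the reaction energies compared come from the single level B3LYP-D3(BJ)/def2-SVP, for the gas phase; both reaction energies are defined alike: the difference between the reactant and the product, each at its lowest located minimum, with the left-hand side subtracted; the same structures, optimised at B3LYP-D3(BJ)/def2-SVP, are used for both kinds of energy, and the harmonic frequencies come from that level; each free energy is that of ideal gases at 1 atm and 298.15 K.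

In electronic energy, -45.8 kcal/mol is computed as the reaction energy of the methoxy member, -42.4 kcal/mol as that of the 4-(methoxycarbonyl)phenyl member: the methoxy member is lower in reaction energy by 3.4 kcal/mol.

The methoxy member's reaction energy in free energy amounts to -41.8 kcal/mol, the 4-(methoxycarbonyl)phenyl member's to -38.6 kcal/mol; the two differ by 3.2 kcal/mol, with the methoxy member the lower.

Run the 4-(methoxycarbonyl)phenyl member's reaction forwards and the methoxy member's backwards, on paper: the energy of that exchange is the 4-(methoxycarbonyl)phenyl member's reaction energy less the methoxy member's.

The step from electronic energy to free energy changes the reaction energy of the methoxy member by +4.0 kcal/mol and that of the 4-(methoxycarbonyl)phenyl member by +3.8 kcal/mol: the difference goes from +3.4 kcal/mol to +3.2 kcal/mol, a change of 0.2 kcal/mol.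

From 108 reactions of this class 121 pairs were formed and counted: a pair's difference changes by a median of 0.7 kcal/mol, against 3.9 kcal/mol for a reaction energy alone, both as sizes; in eight pairs out of ten the change is 1.1 kcal/mol or less; 82 pairs can be ranked in electronic energy, and in free energy the ranking is unchanged in 79, reversed in none and lost, as too close, in 3; this pair is one of the pairs counted for the class.

If a pair is a new one of this class, carry the difference in electronic energy over unchanged; eight times out of ten the difference in free energy lies within 1.1 kcal/mol of that; the ranking is kept in 79 of 82 ranked pairs; one reaction energy alone shifts by 3.9 kcal/mol in the median, at least double the 0.7 kcal/mol of a difference; whether the harmonic treatment is right in itself, these counts do not say.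

Held against that rule, this pair's difference changes by 0.2 kcal/mol, within the rule's 1.1 kcal/mol; the methoxy member stays the lower member, in electronic energy and in free energy.

How often such an estimate holds was counted on some computed cases of the class; for further cases it may hold less often.

With the geometries unchanged, a better level, ωB97M-V/def2-TZVP, gives electronic reaction energies of -54.4 kcal/mol for the methoxy member and -51.9 kcal/mol for the 4-(methoxycarbonyl)phenyl member.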